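`CS[C:8](=[S:2])[O:3][c:7]1ccccc1-c1ccccc1`

I start with the drawing. C7 is a ring carbon, and its neighbour in that ring carries a phenyl group. O3 links C7 to C8. C8 holds S2 by a double bond and also carries a methylsulfanyl group. That group stays on C8 on both sides of the arrow. Here is the whole change: `CS[C:8](=[S:2])[O:3][c:7]1ccccc1-c1ccccc1>>CS[C:8]([S:2][c:7]1ccccc1-c1ccccc1)=[O:3]`.

The step drawn here, read from left to right, is a 1,3 shift of an aryl group from oxygen to sulfur in O-aryl thiono compounds.

Now I read off what has to happen. C7-S2 forms. C7-O3 breaks. O3-C8 rises to a double bond. C8-S2 drops to a single bond. O3 and S2 both stay on C8, and the aryl group moves from one to the other. Four atoms carry the change: C7, O3, C8 and S2.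

Several things remain open. How high is the saddle point between the two ends? How does that height depend on the kind of energy I quote? From where do I count it? Where does the step end?

I need a number, and I fix its terms first: the setting, unless another is named: electronic energy, ωB97M-V/def2-TZVP//B3LYP-D3(BJ)/def2-SVP, the gas phase, with a barrier measured from the reactant at its lowest located minimum. The calculation gives a 42.6 kcal/mol barrier above the reactant at its lowest located minimum, in electronic energy at ωB97M-V/def2-TZVP//B3LYP-D3(BJ)/def2-SVP in the gas phase. That is my starting figure, and I now go through the kinds of energy one by one.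

Zero-point energy is the vibrational energy that a molecule retains even at absolute zero. With that term in place, I have a 41.0 kcal/mol barrier above the reactant at its lowest located minimum, in electronic energy with zero-point energy at ωB97M-V/def2-TZVP//B3LYP-D3(BJ)/def2-SVP in the gas phase. Next I take in the thermal terms, and I reach a 40.9 kcal/mol barrier above the reactant at its lowest located minimum, in enthalpy at ωB97M-V/def2-TZVP//B3LYP-D3(BJ)/def2-SVP in the gas phase. Then I move to a 41.2 kcal/mol barrier above the reactant at its lowest located minimum, in free energy (harmonic, 1 atm) at ωB97M-V/def2-TZVP//B3LYP-D3(BJ)/def2-SVP in the gas phase. Now I change the treatment of the low modes, and I arrive at a 41.0 kcal/mol barrier above the reactant at its lowest located minimum, in free energy (low modes after Grimme, 1 atm) at ωB97M-V/def2-TZVP//B3LYP-D3(BJ)/def2-SVP in the gas phase. Next I go back to the harmonic modes and change the standard state, which puts me at a 41.2 kcal/mol barrier above the reactant at its lowest located minimum, in free energy (harmonic, 1 M) at ωB97M-V/def2-TZVP//B3LYP-D3(BJ)/def2-SVP in the gas phase. Both changes at once leave me at a 41.0 kcal/mol barrier above the reactant at its lowest located minimum, in free energy (low modes after Grimme, 1 M) at ωB97M-V/def2-TZVP//B3LYP-D3(BJ)/def2-SVP in the gas phase.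

Now the starting point of the count. One molecule enters the step. So far, every figure has started from the lowest minimum of the reactant. The path has its own end as a second starting point, and from there the climb comes out as a 42.6 kcal/mol barrier above the minimum at the reactant end of the path, in electronic energy at ωB97M-V/def2-TZVP//B3LYP-D3(BJ)/def2-SVP in the gas phase.

Where does the step lead? The calculation shows a -13.3 kcal/mol reaction energy between the minima at the two ends of the path, in electronic energy at ωB97M-V/def2-TZVP//B3LYP-D3(BJ)/def2-SVP in the gas phase. The geometry level returns a -11.6 kcal/mol reaction energy between the minima at the two ends of the path, in electronic energy at B3LYP-D3(BJ)/def2-SVP in the gas phase.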